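`Nc1co[cH:1][n:8]1`

N8-H1 has to be made and C1-H1 has to be broken in the reaction `Nc1co[cH:1][n:8]1>>Nc1c[o+][c-:1][nH:8]1`. The bonds that change in this step: a hydrogen-nitrogen bond forms and a carbon-hydrogen bond breaks; the members of its class, steps that start from one molecule, drawn from two public data sets and recomputed here, share this pattern. Membership goes by the changing bonds and by which of them share an atom, not by what else the molecule bears; the largest member has 9 non-hydrogen atoms. The reactant is an oxazole: a five-membered ring of three carbons, one oxygen and one nitrogen, with an amino group on one ring carbon. As drawn, the molecule carries no formal charge. C1 is the ring carbon that stands between the oxygen and N8, and H1 is the one atom it bears outside the ring. N8 is bonded to C1 and to the ring carbon that bears the amino group, and it has no hydrogen in the reactant. The remaining ring carbon bears a hydrogen of its own and links the amino-bearing carbon to the oxygen. C1 and N8 are direct neighbours in the ring, and H1 is the atom that the two changing bonds share. The product is an isomer of the reactant. In the product, C1 bears nothing beyond its ring neighbours and is drawn with a formal negative charge, N8 bears the former H1 through the new bond N8-H1, and the ring oxygen is drawn with a formal positive charge. The two barriers are taken from the minimum at the reactant end of the path; one level serves throughout, B3LYP-D3(BJ)/def2-SVP in the gas phase, for geometries and harmonic frequencies too; in this class one molecule passes through the saddle point. Zero-point energy is what a molecule's vibrations keep at absolute zero; a barrier takes in its change from starting point to saddle point. -4.0 kcal/mol: that is the correction of this step, whose barrier is 76.0 kcal/mol in electronic energy and 72.0 kcal/mol with zero-point energy. Over 197 counted steps of the class: a median correction of -3.7 kcal/mol, -4.3 kcal/mol to -3.2 kcal/mol for four in five; this step's correction lies inside that range. Taking 3.7 kcal/mol off the electronic barrier of each of these steps gave the one with zero-point energy to within 0.6 kcal/mol in at least four cases in five: the margin to keep. Here: 76.0 kcal/mol less 3.7 kcal/mol leaves 72.3 kcal/mol, against 72.0 kcal/mol computed: 0.3 kcal/mol apart, inside the margin.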